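`CO[C:9]1=[CH:11][C@@:10]2(C(F)(F)F)[C:8](=O)[O:1][C@@H:6]1[CH:5]=[CH:3]2>>O=[C:8]=[O:1].CO[c:9]1[cH:6][cH:5][cH:3][c:10](C(F)(F)F)[cH:11]1`

`CO[C@@:10]12[CH:3]=[CH:5][C@@H:6]([O:1][C:8]1=O)[C:9](OC)=[CH:11]2>>CO[c:10]1[cH:3][cH:5][cH:6][c:9](OC)[cH:11]1.O=[C:8]=[O:1]`

The two reactions drawn here belong to one class: read from left to right, each is a retro-Diels-Alder loss of carbon dioxide from the bicyclic adduct of a 2-pyrone and an alkyne.

The trifluoromethyl member and the methoxy member share one skeleton: a bridged lactone with bridgehead carbons C10 and C6, joined by three two-atom bridges. One bridge is the lactone unit, carbonyl carbon C8 and ring oxygen O1, with C8 bound to C10 and O1 bound to C6. The second is the C3-C5 double bond, with C3 on C10 and C5 on C6. The third is the C11-C9 double bond, with C11 on C10 and C9 on C6. C9 carries a methoxy group in both members. Two bonds break, C10-C8 and C6-O1, and none forms between atoms that were apart. O1-C8 rises to a double bond, and the lactone bridge departs as carbon dioxide. The carbons C10, C11, C9, C6, C5 and C3 stay in one ring, drawn as a benzene ring in the product. The one group that is changed stands on C10: a trifluoromethyl group in the trifluoromethyl member, a methoxy group in the methoxy member. It is bound directly to a reacting atom, the carbon end of the breaking C10-C8 bond. The shared methoxy group on C9 stands next to C6, the carbon end of C6-O1. Besides carbon dioxide, each reaction gives a benzene ring bearing its two groups on C9 and C10, with C11 between them.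

The numbers compared are electronic energies at B3LYP-D3(BJ)/def2-SVP; both members' barriers are counted from the reactant at its lowest located minimum; each structure is the one optimised in the gas phase, with the solvent model added by a single-point calculation; two barriers that lie 1.0 kcal/mol or less apart count as too close to call. In the gas phase the barrier is 16.6 kcal/mol for the trifluoromethyl member and 14.5 kcal/mol for the methoxy member: the two lie 2.1 kcal/mol apart, and the methoxy member has the lower barrier. In a conductor-like polarizable continuum model of toluene, the trifluoromethyl member has a barrier of 16.0 kcal/mol and the methoxy member one of 13.9 kcal/mol; the methoxy member's is the lower by 2.1 kcal/mol. The barriers move by -0.6 kcal/mol for the trifluoromethyl member and by -0.6 kcal/mol for the methoxy member between the gas phase and the conductor-like model of toluene; the gap, the methoxy member's barrier less the trifluoromethyl member's, stays at -2.1 kcal/mol: unchanged to the tenth. Taking the counted pairs of the class together, 329 pairs of 247 reactions, the same change of medium moves a barrier by 0.5 kcal/mol in the median and a pair's gap by 0.2 kcal/mol, sizes without sign; eight of ten gaps move by 0.4 kcal/mol or less; the order that is called in the gas phase, in 129 pairs, stands in the conductor-like model of toluene in 115, is turned round in none and is too close to call in 14; this pair is one of those counted. Where a further pair of the class comes in, the gap in the conductor-like model of toluene is usually found within 0.4 kcal/mol of the gap in the gas phase; a barrier by itself moves by 0.5 kcal/mol in the median, at least twice as far as a gap (0.2 kcal/mol); what is counted is what the change of medium does to a pair's gap, not the error of the continuum model. The gap of this pair moves by 0.0 kcal/mol, which lies within the 0.4 kcal/mol that covers eight cases of ten; the order of the two holds, with the methoxy member the lower in the gas phase as in the conductor-like model of toluene.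

How often such an estimate holds was counted on some computed cases of the class; for further cases it may hold less often.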